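In `c1ccc([C@H:4]2[N:6]=[CH:9][CH2:2]2)nc1>>c1ccc(/[CH:4]=[N:6]/[CH:9]=[CH2:2])nc1`, a pyridine ring sits on C4, joined through the ring carbon next to its nitrogen, and one hydrogen completes that centre, which is drawn with a defined configuration. Within the four-membered ring, C4 is bonded to N6 and to C2, a methylene carbon. N6 carries the double bond to C9, and C9 bears one hydrogen and is bonded to C2. Reading across to the right-hand side, C2-C4 breaks and the ring is lost. C2-C9 rises to a double bond, N6-C4 rises to a double bond, and C9-N6 drops to a single bond. What stands on the right is an open chain: the pyridine ring on C4, C4 doubly bonded to N6, N6 singly bonded to C9, and C9 doubly bonded to a methylene end at C2. The defined configuration at C4 is gone. The step drawn here, read from left to right, is a four-electron ring opening of a 1-azetine.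

The saddle point of this step and the minima on both sides were optimised at B3LYP-D3(BJ)/def2-SVP, and each other level named below is a single point on those geometries. Three questions are open. How high is the barrier of this step? How far does that figure differ from level to level? And what reaction energy separates the two sides at each level? Unless something else is named, an energy here is an electronic energy at B3LYP-D3(BJ)/def2-SVP in the gas phase, and a barrier is counted from the reactant at its lowest located minimum.

Two of the single points keep everything but the basis set. Taking these two in turn, in electronic energy in the gas phase, the change from B3LYP-D3(BJ)/def2-SVP to B3LYP-D3(BJ)/6-31G(d)//B3LYP-D3(BJ)/def2-SVP moves the barrier, counted from the reactant at its lowest located minimum, by 0.3 kcal/mol, which counts as about the same. For the second, in electronic energy in the gas phase, the change from B3LYP-D3(BJ)/def2-SVP to B3LYP-D3(BJ)/def2-TZVP//B3LYP-D3(BJ)/def2-SVP lowers the barrier, counted from the reactant at its lowest located minimum, by 1.4 kcal/mol.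

Three other levels bring another functional, and two of the three another basis set as well. To begin with, in electronic energy in the gas phase, the change from B3LYP-D3(BJ)/def2-SVP to M06-2X/6-31G(d)//B3LYP-D3(BJ)/def2-SVP raises the barrier, counted from the reactant at its lowest located minimum, by 4.7 kcal/mol. Next, in electronic energy in the gas phase, the change from B3LYP-D3(BJ)/def2-SVP to ωB97M-V/def2-TZVP//B3LYP-D3(BJ)/def2-SVP raises the barrier, counted from the reactant at its lowest located minimum, by 4.0 kcal/mol. Finally, in electronic energy in the gas phase, the change from B3LYP-D3(BJ)/def2-SVP to ωB97X-D/def2-SVP//B3LYP-D3(BJ)/def2-SVP raises the barrier, counted from the reactant at its lowest located minimum, by 5.9 kcal/mol.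

With those shifts in hand, the barriers themselves can be stated for the same series of levels. On the geometries optimised at B3LYP-D3(BJ)/def2-SVP, the saddle point's and those of the minima on both sides, the barrier in electronic energy above the reactant at its lowest located minimum in the gas phase comes to 27.4 kcal/mol at B3LYP-D3(BJ)/def2-SVP, 27.8 kcal/mol at B3LYP-D3(BJ)/6-31G(d), 26.0 kcal/mol at B3LYP-D3(BJ)/def2-TZVP, 32.1 kcal/mol at M06-2X/6-31G(d), 31.5 kcal/mol at ωB97M-V/def2-TZVP and 33.3 kcal/mol at ωB97X-D/def2-SVP.

Now the two sides of the step, taken on their own. The geometry's own level gives a -14.5 kcal/mol reaction energy in electronic energy between the separate, relaxed molecules of the two sides at B3LYP-D3(BJ)/def2-SVP in the gas phase. The two single points that change the basis set alone give a -13.2 kcal/mol reaction energy in electronic energy between the separate, relaxed molecules of the two sides at B3LYP-D3(BJ)/6-31G(d)//B3LYP-D3(BJ)/def2-SVP in the gas phase and a -15.6 kcal/mol reaction energy in electronic energy between the separate, relaxed molecules of the two sides at B3LYP-D3(BJ)/def2-TZVP//B3LYP-D3(BJ)/def2-SVP in the gas phase. Of the three levels with another functional, the first gives a -8.6 kcal/mol reaction energy in electronic energy between the separate, relaxed molecules of the two sides at M06-2X/6-31G(d)//B3LYP-D3(BJ)/def2-SVP in the gas phase. The other two give a -8.0 kcal/mol reaction energy in electronic energy between the separate, relaxed molecules of the two sides at ωB97M-V/def2-TZVP//B3LYP-D3(BJ)/def2-SVP in the gas phase and a -7.4 kcal/mol reaction energy in electronic energy between the separate, relaxed molecules of the two sides at ωB97X-D/def2-SVP//B3LYP-D3(BJ)/def2-SVP in the gas phase.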